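The forecaster could see the structures, the bonds that change, the level and the medium, and it could see no number of the calculation. The reaction as drawn is `C[C:3]([O:1][C:5](N(c1ccncc1S(=O)(=O)Nc1nc(C(C)C)n[nH]1)[C@H]1[C@H]2C[C@H](CC2)C1)=[O:4])(C)[CH3:6]>>n1ccc(c(c1)S(Nc1nc(n[nH]1)C(C)C)(=O)=O)N([C:5]([OH:4])=[O:1])[C@@H]1C[C@@H]2C[C@H]1CC2.[C:3](C)(C)=[CH2:6]`. In kind, the step is a loss of isobutene from a tert-butyl carbamate. In the reactant, C5 carries O4 as its carbonyl oxygen and O1 as its singly bonded oxygen, and it stands on a nitrogen that also bears a pyridine ring and a bicyclic group. O1 is bonded to C3, which bears C6 and two further methyl groups, and C6 carries H6. The pyridine ring also carries a sulfonyl group, linked through a nitrogen to a triazole ring with an isopropyl group. O4-H6 forms, while O1-C3 and C6-H6 break. C5-O4 turns into a single bond, C5-O1 becomes double, and C3-C6 rises to a double bond.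

The forecaster reasoned that O4 would reach back and take H6 from C6 as O1-C3 broke, in a single concerted event. It reasoned that C3 would bear positive charge well, so the transition state should be polar and strongly asynchronous. It pictured something like an ion pair of a tert-butyl cation and a carbamate anion held together in the ring. The forecaster reasoned that the nitrogen on C5 would donate into the carbonyl and make O4 more basic. It thought the electron-poor pyridine ring would weaken that donation, and it thought the same ring would stabilise the departing carboxylate-like unit. The forecaster judged the sulfonamide and the triazole too remote to act beyond weak electrostatic effects. The forecaster expected the stretching of O1-C3 to run well in front of the hydrogen transfer. It expected C6-H6 to be only moderately elongated, and it expected H6 to stay closer to C6 than to O4.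

The neural network potential OrbMol v2 provided coordinates and energies. The potential was fitted to ωB97M-V with def2-TZVPD. Electronic energies were corrected by a small network trained on like steps at the potential's target DFT level. Counting starts at the minimum on the reactant side, in gas-phase electronic energy. The computation gives a 37.8 kcal/mol barrier; the blind guess of 39.0 kcal/mol for the barrier proved 1.2 kcal/mol too high. The step as a whole carries a 9.9 kcal/mol reaction energy, from the first minimum to the last, where the products stay together as one complex. The barrier is that of a single initial conformer.

The Wiberg bond orders come from GFN2-xTB. The two bonds to H6 show up as O4-H6 with a bond order of 0.25 in the transition structure and C6-H6 with a bond order of 0.56. Next comes O1-C3 with a bond order of 0.17. Around C5 the calculation gives C5-O4 with a bond order of 1.34 and C5-O1 with a bond order of 1.45. The alkene unit shows C3-C6 with a bond order of 1.36. On the oxygen side of H6 the optimised structures have O4-H6 measuring 1.43 Å in the transition state, then O4-H6 measuring 0.98 Å at the end of the path.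

For the bond to the tertiary carbon, the computed geometries set O1-C3 measuring 1.48 Å at the path's start beside O1-C3 of length 2.24 Å in the transition state. The forecast of 2.35 Å for O1-C3 ended up 0.11 Å too long. On the carbon side of H6 the corresponding pair is C6-H6 measuring 1.09 Å at the reactant end and C6-H6 measuring 1.24 Å at the saddle point. The guess of 1.27 Å for C6-H6 was 0.03 Å too long. Zero-point energy is not part of the electronic energies, while a hydrogen moves in this step.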